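Question: for the ring closure `O=[C:1]=[CH:2]/[CH:3]=[CH:7]\[CH:4]=[CH:8]\c1ccccn1>>O=[C:1]1[CH:2]=[CH:3][CH:7]=[CH:4][C@@H:8]1c1ccccn1`, which bonds have to change, and how high is the barrier?

One bond has to be made, C1-C8, and no bond has to be broken outright. Three double bonds give up their second bond: C1-C2 drops to a single bond, C3-C7 drops to a single bond, and C4-C8 drops to a single bond. Two single bonds take up that order: C2-C3 rises to a double bond, and C7-C4 rises to a double bond.

Read along the chain of the reactant, the carbons run C1, C2, C3, C7, C4, C8. C1 carries the oxygen and is doubly bonded to C2, which makes a ketene unit. C2 is singly bonded to C3, C3 doubly to C7, C7 singly to C4 and C4 doubly to C8, so double and single bonds alternate from one end of the chain to the other. The C3-C7 double bond is drawn cis, with C2 and C4 on the same side of it. C8, at the other end, carries one hydrogen and a six-membered ring that holds one nitrogen, attached through the carbon next to that nitrogen. The nitrogen ring and the carbon-oxygen double bond appear unchanged on both sides of the arrow.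

When C1-C8 forms, the two ends of the chain are joined, so the product holds a six-membered ring of carbons. In that ring C1 is a ketone carbon with three neighbours: the oxygen, C2 and C8. C8 is the one saturated ring carbon, with four different neighbours: the hydrogen, the nitrogen ring, C1 and C4. All of this is a single step, with one saddle point between the open chain and the ring.

Each number in a solvent rests on single points at the gas-phase geometries, in electronic energy at B3LYP-D3(BJ)/def2-SVP, and is set against the gas phase; the barrier is counted from the minimum at the reactant end of the path; up to 0.5 kcal/mol counts as about the same. For this ring closure the calculation finds a barrier of 5.7 kcal/mol in the gas phase. Acetonitrile raises the barrier by 0.2 kcal/mol in the conductor-like model and raises it by 0.3 kcal/mol in SMD: both count as about the same as in the gas phase. Toluene raises the barrier by 0.1 kcal/mol in the conductor-like model and raises it by 0.2 kcal/mol in SMD: both count as about the same as in the gas phase. In the conductor-like model the barrier comes out about the same in acetonitrile and in toluene: 0.1 kcal/mol apart. The charges are IAO charges. The labelled atoms are the chain carbons C1, C2, C3, C7, C4 and C8; at them C1-C8 forms, C1-C2, C3-C7 and C4-C8 each drop to a single bond, and C2-C3 and C7-C4 each rise to a double bond. Signs aside, the labelled atoms bear 0.14 e less charge at the transition state than at the reactant end of the path. In every 100 steps computed alike whose labelled atoms bear over 0.10 e less charge, signs aside, at the transition state, acetonitrile in the conductor-like model lowers the barrier in 31, raises it in 34 and leaves it about the same in 35: this step belongs to the 35 with about the same barrier; in SMD acetonitrile leaves this step's barrier about the same.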